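The reactant `C1COC([C:5]([O:8][CH2:2][CH:1]=[CH2:3])=[CH2:9])O1` is an allyl vinyl ether. O8 links the allyl methylene C2 to the vinyl carbon C5. C5 also carries the terminal methylene C9 and, as its third neighbour, a carbon of a five-membered ring that holds two oxygens. The allyl part, C2, C1 and C3, bears only hydrogens.

Which bonds must change to reach `C1COC([C:5](=[O:8])[CH2:9][CH2:3][CH:1]=[CH2:2])O1`? C9-C3 forms and O8-C2 breaks. C5-O8 rises to a double bond, and so does C2-C1. C9-C5 drops to a single bond, and so does C1-C3. The six reacting atoms close a ring at the transition state, and the path treated is the boat.

How high would one place the saddle point from the structures alone? The forecaster reasoned that the acetal ring on C5 offers no conjugation to the growing carbonyl group. It thought that this group should therefore shift the barrier only slightly against an unsubstituted vinyl ether. The forecaster argued that the two partial pi systems eclipse in a boat, and it expected a cost in orbital overlap from that. The boat barrier should thus, in the forecaster's view, lie a step above that of a chair.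

What of the energy released? The forecaster reasoned that trading the vinyl ether for a carbonyl group is a strong gain. It thought that a ketone as product would add some stability, so it expected a clearly exothermic step.

To quote any energy a convention is needed: the level is ωB97M-V/def2-TZVP//B3LYP-D3(BJ)/def2-SVP in the gas phase and the energies are given in electronic energy, unless something else is named; a barrier is counted from the reactant at its lowest located minimum. For the climb to the saddle point the calculation gives a 35.5 kcal/mol barrier in electronic energy above the reactant at its lowest located minimum at ωB97M-V/def2-TZVP//B3LYP-D3(BJ)/def2-SVP in the gas phase. The blind forecast of 33.0 kcal/mol for the barrier in electronic energy above the reactant at its lowest located minimum at ωB97M-V/def2-TZVP//B3LYP-D3(BJ)/def2-SVP in the gas phase lies 2.5 kcal/mol under the calculated value. On the balance of the two sides, the blind forecast of -19.0 kcal/mol for the reaction energy in electronic energy between the separate, relaxed molecules of the two sides at ωB97M-V/def2-TZVP//B3LYP-D3(BJ)/def2-SVP in the gas phase lies 0.1 kcal/mol over the calculated value and counts as a hit.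

What becomes of this barrier in other kinds of energy? With the vibrations at rest counted in, going from electronic energy to electronic energy with zero-point energy at B3LYP-D3(BJ)/def2-SVP in the gas phase lowers the barrier, counted from the reactant at its lowest located minimum, by 1.3 kcal/mol. Going from electronic energy to enthalpy at B3LYP-D3(BJ)/def2-SVP in the gas phase lowers the barrier, counted from the reactant at its lowest located minimum, by 1.8 kcal/mol. The free energy of activation is the free energy of the saddle point minus that of the reactant, with thermal and entropic terms included on both sides. For it, going from electronic energy to free energy (harmonic, 1 atm) at B3LYP-D3(BJ)/def2-SVP in the gas phase moves the barrier, counted from the reactant at its lowest located minimum, by 0.0 kcal/mol, which counts as about the same. With the other treatment of the low modes and the other standard state, the same saddle point has a 35.2 kcal/mol barrier in free energy (low modes after Grimme, 1 M) above the reactant at its lowest located minimum at ωB97M-V/def2-TZVP//B3LYP-D3(BJ)/def2-SVP in the gas phase.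

What do other levels give on the same geometries? Side by side, the barrier in electronic energy above the reactant at its lowest located minimum in the gas phase, always with the saddle point and the minima on both sides as optimised at B3LYP-D3(BJ)/def2-SVP, comes to 28.9 kcal/mol at B3LYP-D3(BJ)/def2-SVP, 27.5 kcal/mol at B3LYP-D3(BJ)/6-31G(d), 32.2 kcal/mol at PBE0-D3(BJ)/def2-SVP, 31.5 kcal/mol at PBE0-D3(BJ)/def2-TZVP and 35.5 kcal/mol at ωB97M-V/def2-TZVP.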